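Start with the bonds: in `Cl[C:1]#[N+:4][O-:3].O=C(Oc1ccccc1)[CH:5]=[CH2:8]>>O=C(Oc1ccccc1)[C@H:5]1[C:1](Cl)=[N:4][O:3][CH2:8]1` you have to make C1-C5 and O3-C8. The step drawn here, read from left to right, is a 1,3-dipolar cycloaddition of a nitrile oxide to an alkene. What do you have on the left? One partner, `[O-:3][N+:4]#[C:1]Cl`, is a nitrile oxide in which C1 carries a chlorine atom and a triple bond to N4; N4 bears the positive formal charge, and O3, joined to N4 by a single bond, bears the negative one. The other partner, `[CH2:8]=[CH:5]C(=O)Oc1ccccc1`, is the phenyl ester of acrylic acid. Its double bond is C5-C8: C8 is a methylene end with two hydrogens, and C5 holds one hydrogen and the ester group, whose carbonyl carbon is bound to C5 and whose single-bonded oxygen carries the phenyl ring. And on the right? You find one molecule, `O=C(Oc1ccccc1)[C@@H:5]1[CH2:8][O:3][N:4]=[C:1]1Cl`, with a five-membered ring that runs C1, N4, O3, C8, C5 and back to C1. It has no formal charges, and C5 is drawn as a stereocentre of one defined configuration. What do the new bonds join? C1-C5 links the chlorine-bearing carbon to the carbon with the ester group, and O3-C8 links the oxygen to the methylene end. Which bonds are gone? No connection between two atoms is lost in the drawing: C1-N4 is drawn as a double bond on the right, and C5-C8 drops to a single bond. By reaction energy is meant the difference between the separate, relaxed molecules of the two sides; the geometries come from B3LYP-D3(BJ)/def2-SVP and stay the same at both levels; all energies are electronic energies in the gas phase. For this step the calculation gives a reaction energy of -43.5 kcal/mol at B3LYP/def2-SVP and of -50.2 kcal/mol at B3LYP-D3(BJ)/def2-SVP: a shift of -6.7 kcal/mol. Over 1,539 counted steps of this class, the shift has a median of -7.3 kcal/mol, eight of ten from -8.8 kcal/mol to -5.9 kcal/mol; this step, one of those counted, lies inside that span. As to a further step of the class, its reaction energy at B3LYP/def2-SVP less 7.3 kcal/mol stands for the one at B3LYP-D3(BJ)/def2-SVP, give or take 1.5 kcal/mol, that span's farthest reach from its median; such a margin covers the move from one level to the other and says nothing of the error left at the second. For this step the rule yields -43.5 kcal/mol less 7.3 kcal/mol, that is -50.8 kcal/mol; the value computed at B3LYP-D3(BJ)/def2-SVP is -50.2 kcal/mol; 0.6 kcal/mol apart, inside the margin. On the same geometries the more reliable ωB97M-V/def2-TZVP gives this step a reaction energy of -58.1 kcal/mol.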